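In `[CH:3]#[N+:1][S-:8]` the carbon end C3 carries a single hydrogen and no other group, N1 stands in the middle of the chain, and S8 forms the other end. In `O=C(OCc1ccccc1)[CH:5]=[CH2:6]` the ester group sits on C5, while C6 is a bare methylene end. The carbonyl carbon of the ester is bonded directly to C5, and the benzyl group hangs on the single-bonded oxygen.

Each end of the chain can meet either end of the double bond, and the fork has two branches. On the substituted carbon at carbon path, drawn as `[CH:3]#[N+:1][S-:8].O=C(OCc1ccccc1)[CH:5]=[CH2:6]>>O=C(OCc1ccccc1)[C@@H:5]1[CH:3]=[N:1][S:8][CH2:6]1`, C3 joins C5 and S8 joins C6. On the substituted carbon at sulfur path, drawn as `[CH:3]#[N+:1][S-:8].O=C(OCc1ccccc1)[CH:5]=[CH2:6]>>O=C(OCc1ccccc1)[C@@H:5]1[S:8][N:1]=[CH:3][CH2:6]1`, C3 joins C6 and S8 joins C5. Both branches form two new bonds, and both products hold a five-membered ring of three carbon atoms, one nitrogen and one sulfur. In both, C5-C6 drops to a single bond and N1-C3 drops from a triple to a double bond. The ester group ends up next to C3 in the first product and next to S8 in the second.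

The forecaster assumed that the ester group would leave C6 as the electrophilic site. The forecaster reasoned that the bond to C3 would form ahead of the bond to sulfur. The forecaster thought that C3 would be the more reactive end of the chain. It reasoned that the unsubstituted carbon C6 would answer such a first contact best. The pairing of C3 with C6 should give the better-developed forming bond, and S8 should then close onto C5 with the ester group tolerated beside it. The reverse pairing would place the leading bond next to the ester group, and it would give sulfur a leading role that should suit it less. It thought that a rival argument, sulfur as the attacking end toward C6, would keep the two paths close. The forecaster expected that the substituted carbon at sulfur path would have the lower barrier, and it guessed a figure for the gap.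

Energies are given in electronic energy at ωB97M-V/def2-TZVP//B3LYP-D3(BJ)/def2-SVP in the gas phase, unless something else is named, and a barrier is counted from the separated molecules. The blind forecast that the substituted carbon at sulfur path would have the lower barrier does not hold: the barrier in electronic energy above the separated molecules at ωB97M-V/def2-TZVP//B3LYP-D3(BJ)/def2-SVP in the gas phase on the substituted carbon at carbon path, 2.6 kcal/mol, is lower than that on the substituted carbon at sulfur path, 5.3 kcal/mol. On the size of the separation, the blind forecast of 1.5 kcal/mol for the gap by which the substituted carbon at sulfur path would lie below the other, both barriers taken in electronic energy above the separated molecules at ωB97M-V/def2-TZVP//B3LYP-D3(BJ)/def2-SVP in the gas phase, came out 4.2 kcal/mol too large.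

Set on one scale, the two saddle points compare directly. The barrier in electronic energy above the separated molecules at ωB97M-V/def2-TZVP//B3LYP-D3(BJ)/def2-SVP in the gas phase of the substituted carbon at sulfur path lies 2.7 kcal/mol above that of the substituted carbon at carbon path. The substituted carbon at carbon path is favoured over the substituted carbon at sulfur path, of the paths computed.

How far have the new bonds come at each saddle point? The bond orders are of Wiberg's kind, in the IAO basis and the charges are IAO charges, at B3LYP-D3(BJ)/def2-SVP. The transition state is early in both paths. For the forming bonds, the mean share of their change in bond order that the two forming bonds have made at the transition state of the substituted carbon at carbon path, 30%, is larger than that at the transition state of the substituted carbon at sulfur path, 24%. How evenly do the two forming bonds advance? The synchronicity at the transition state of the substituted carbon at carbon path, 0.90, is larger than that at the transition state of the substituted carbon at sulfur path, 0.82.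

Where does the charge sit at the two ends of the chain? At the carbon end, the charge on C3 at the transition state of the substituted carbon at carbon path, -0.02 e, is more positive than that at the transition state of the substituted carbon at sulfur path, -0.05 e. At the sulfur end, the charge on S8 at the transition state of the substituted carbon at carbon path, 0.06 e, and that at the transition state of the substituted carbon at sulfur path, 0.07 e, are about the same. The former double bond shows C5 with a charge of -0.22 e at the transition state of the substituted carbon at carbon path and C6 with a charge of -0.25 e. The same two atoms appear as C5 with a charge of -0.18 e at the transition state of the substituted carbon at sulfur path and C6 with a charge of -0.27 e.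

The next comparison concerns the two rings as finished products. The reaction energy in electronic energy between the separate, relaxed molecules of the two sides at ωB97M-V/def2-TZVP//B3LYP-D3(BJ)/def2-SVP in the gas phase on the substituted carbon at carbon path, -52.2 kcal/mol, is higher than that on the substituted carbon at sulfur path, -53.5 kcal/mol. A second pair of barriers remains to be set beside the first. The two paths have a barrier on the substituted carbon at carbon path of -1.3 kcal/mol in electronic energy above the separated molecules at B3LYP-D3(BJ)/def2-SVP in the gas phase and a barrier on the substituted carbon at sulfur path of -0.3 kcal/mol in electronic energy above the separated molecules at B3LYP-D3(BJ)/def2-SVP in the gas phase.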